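A: How high is the barrier here?

B: Let us begin with the drawing. `O=c1c(C(=O)O)cn(C(C)(C)C)c2[cH:5][c:10]([c:9]([F:1])cc21)-[c:2]1[c:6](ccc[cH:7]1)[Cl:4]`

A: I see a benzene ring fused to a nitrogen ring. The ring nitrogen carries a tert-butyl group, and a carboxylic acid sits beside the ring ketone. On the benzene ring, C9 holds a fluorine, and its neighbour C10 carries a chlorinated phenyl ring through the bond C10-C2.

B: That bond is the moving part, and the fused rings and the phenyl ring turn against each other about it. The motion is a rotation around the bond linking two aromatic rings, through the plane.

A: Which atoms flank the axis?

B: Next to the axis, C6 bears a chlorine, C7 bears a hydrogen, C9 bears a fluorine and C5 bears a hydrogen. The acid, the ketone and the tert-butyl group all lie on the far side of the fused rings.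

A: The drawing leaves several things open. Where did the numbers come from?

B: Both energies and geometries are those of a neural network potential named OrbMol v2.

A: Which atoms meet when the rings pass?

B: At the transition state C9 faces C7 and C5 faces C6. At the saddle point the torsion angle C9-C10-C2-C6 comes to 180°.

A: How far do the rings turn along the path?

B: At the start the twist of one ring against the other is about 60°, at the transition state 0°, at the end about 60°.

A: Does the axis itself respond, and the angle at C2?

B: C10-C2 is 1.49 Å at the start, 1.51 Å at the saddle point and 1.49 Å at the end. At the start the angle C10-C2-C6 is 123°, at the transition state 127°, at the end 123°.

A: What stands behind these geometries?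

B: The potential stands in for ωB97M-V in def2-TZVPD.

A: How tight are the contacts on each edge?

B: On the edge where C9 faces C7, the closest contact at the transition state is F1···H7 at 1.90 Å. Where C5 passes C6, H5···Cl4 closes to 2.20 Å at the saddle point.

A: Now the energies, please.

B: Gas-phase electronic energy is meant, counted from the starting form. Reaching the saddle point takes a 10.9 kcal/mol barrier. The path was followed from one initial conformer.

A: How do the end and the start compare?

B: The end minus the start is 0.0 kcal/mol, too little to call one the lower.

A: Does that cover the whole turn of the ring?

B: Only this passage was computed, not the one that brings C9 past C6.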